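Two bonds have to be made in `C/[N+:4]([O-:2])=[CH:8]/c1ccc(F)cc1.C/[CH:5]=[CH:6]\C=O>>C[N:4]1[O:2][C@H:6](C=O)[C@H:5](C)[C@@H:8]1c1ccc(F)cc1`: C8-C5 and O2-C6. Both link one molecule to the other. C8-N4 drops to a single bond, and C5-C6 drops to a single bond. The step drawn here, read from left to right, is a 1,3-dipolar cycloaddition of a nitrone to an alkene.

Read the nitrone atom by atom. N4 carries a methyl group and the positive formal charge, O2 is bonded to N4 and carries the negative formal charge, and C8 is double-bonded to N4 and bears a hydrogen and the para-fluorophenyl ring. In the alkene, C5 bears a methyl group, C6 bears the formyl group, and these two carbons are joined by the double bond. The formyl group keeps its carbon-oxygen double bond as drawn.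

In the drawn product, N4, O2, C6, C5 and C8 make up a ring of five atoms, with a methyl group on N4, the fluorophenyl ring on C8, a methyl group on C5 and the formyl group on C6. O2 now has two single bonds and no formal charge, and N4 has three single bonds and no formal charge. C5 and C6 each have one new bond to an atom of the nitrone. The transition state in the calculation is exo, with the formyl group as the reference group, and s-cis.

Energies and bond orders come next, and they need their terms. Unless something else is named, an energy here is an electronic energy at B3LYP-D3(BJ)/def2-SVP in the gas phase and a barrier is counted from the complex of the two partners. For the bonds, by bond order is meant the Wiberg bond order in the IAO basis, by charge the IAO charge.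

The atoms to watch are the pairs that end up bonded: C8 with C5, and O2 with C6. The point at 3% of the stretch of the path in which the bonds change has an electronic energy at B3LYP-D3(BJ)/def2-SVP in the gas phase of 6.8 kcal/mol above the complex of the two partners, with 2.68 Å for C8-C5 (bond order 0.07), 2.55 Å for O2-C6 (0.05).

Where does the transition state lie? The transition state is reached at 51% of the stretch of the path in which the bonds change.

How high does it stand? The computed climb comes out as a 19.8 kcal/mol barrier in electronic energy above the complex of the two partners at B3LYP-D3(BJ)/def2-SVP in the gas phase. Beside it stands a 22.9 kcal/mol barrier in electronic energy above the complex of the two partners at ωB97M-V/def2-TZVP//B3LYP-D3(BJ)/def2-SVP in the gas phase.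

How far have the bond changes come at the transition state? Judged by how far the bond changes have come at the transition state, 45% on average (under 40% early, over 60% late), the transition state is central; the per cent of the stretch says where it lies on the way, which is another measure. Along the path the bonds change in one stage.

At the saddle point the atoms to read are again C8, which carries the fluorophenyl ring, and C5, which carries a methyl group, along with O2 on N4 and C6, which carries the formyl group. The point at 51% of the stretch of the path in which the bonds change has an electronic energy at B3LYP-D3(BJ)/def2-SVP in the gas phase of 19.8 kcal/mol above the complex of the two partners, with 2.02 Å for C8-C5 (bond order 0.51), 2.14 Å for O2-C6 (0.34).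

The point at 51% of that stretch is not the path's end: its energy stands 29.3 kcal/mol above the minimum at the product end of the path. The calculation arrives at a reaction energy that comes to -9.5 kcal/mol in electronic energy between the minima at the two ends of the path at B3LYP-D3(BJ)/def2-SVP in the gas phase. B3LYP-D3(BJ)/def2-SVP puts this step's reaction energy too high: on the same geometries ωB97M-V/def2-TZVP gives -19.3 kcal/mol.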